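What does the step `[CH2:5]=[S+:8][O-:4].C[C:9]#[CH:1]>>C[C:9]1=[CH:1][CH2:5][S:8][O:4]1` do to its bonds, and what sits at its reacting atoms?

In the sulfine `[CH2:5]=[S+:8][O-:4]`, C5 is a methylene end with two hydrogens, double-bonded to the positively charged S8, which also bears the negatively charged O4; in the alkyne `[CH:1]#[C:9]C`, C9 carries a methyl group and C1 a single hydrogen.

The step drawn here, read from left to right, is a 1,3-dipolar cycloaddition of a sulfine (a thiocarbonyl oxide) to an alkyne.

The product `C[C:9]1=[CH:1][CH2:5][S:8][O:4]1` is a five-membered ring of C9, C1, C5, S8 and O4, drawn with no formal charge on S8 or O4. Two bonds form: C5-C1 joins the methylene end to the alkyne carbon with the hydrogen, and O4-C9 joins the oxygen to the alkyne carbon with the methyl group. C5-S8 drops to a single bond, and C1-C9 drops to a double bond.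

Reaction energies are differences between the separate, relaxed molecules of the two sides; both levels are run on one set of geometries, from B3LYP-D3(BJ)/def2-SVP; electronic energies in the gas phase are used throughout. This step's reaction energy is -66.3 kcal/mol at B3LYP-D3(BJ)/def2-SVP and -48.1 kcal/mol at B3LYP-D3(BJ)/def2-TZVP; the shift is +18.2 kcal/mol. In this class, with 679 steps counted, the same change of level shifts the reaction energy by +19.0 kcal/mol in the median, by +17.7 kcal/mol to +20.7 kcal/mol in eight of ten; this step is among those counted and lies inside that span. As to a further step of the class, the estimate of the reaction energy at B3LYP-D3(BJ)/def2-TZVP is the value at B3LYP-D3(BJ)/def2-SVP plus 19.0 kcal/mol; the margin is 1.7 kcal/mol, as far as that span reaches from the median; the margin tells how well the one level can stand in for the other in this class, not how accurate either is. For this step the rule yields -66.3 kcal/mol plus 19.0 kcal/mol, that is -47.3 kcal/mol; at B3LYP-D3(BJ)/def2-TZVP the calculation gives -48.1 kcal/mol; 0.8 kcal/mol apart, inside the margin.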